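The ring of atoms in which the bonds change comes from `N[C@@H:4]1[O:5][CH2:6][C@H:7]1O>>N[CH:4]=[O:5].O[CH:7]=[CH2:6]`: C4, O5, C6 and C7 are the reacting atoms, and at the saddle point they form a ring of four atoms. Sorted by what happens to the bonds, this step stands with steps that start from one molecule, from two public data sets, recomputed at one level, in which likewise a carbon-carbon bond breaks, a carbon-oxygen bond breaks, a carbon-carbon single bond becomes a double bond and a carbon-oxygen single bond becomes a double bond. The class takes in which changing bonds share an atom and leaves out all else in a structure; in size the members go up to 9 non-hydrogen atoms.

What is the starting molecule? It is a saturated ring of four members, three carbons and one oxygen, with O5 between C4 and C6 and with C7 joining C6 to C4. C4 bears an amino group and a hydrogen. C7 bears a hydroxyl group and a hydrogen. C6 is a methylene carbon with two hydrogens. C4 and C7 are both stereocentres as drawn.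

Which bonds break? C4-C7 breaks and C6-O5 breaks, two ring bonds that share no atom. The ring is gone, and one molecule becomes two.

What is new in the products? C4-O5 rises to a double bond, which gives formamide, with C4 now bearing the amino group, a hydrogen and the doubly bonded O5. C7-C6 rises to a double bond, which gives vinyl alcohol, an enol with the hydroxyl group and a hydrogen on C7 and a methylene end at C6.

Measured from the minimum at the reactant end of the path, the two barriers share one level, B3LYP-D3(BJ)/def2-SVP in the gas phase, which also gave geometries and harmonic frequencies; in this class one molecule passes through the saddle point. Zero-point energy is what a molecule's vibrations keep at absolute zero; a barrier takes in its change from starting point to saddle point. A correction of -3.0 kcal/mol leads from this step's barrier of 48.8 kcal/mol in electronic energy to 45.8 kcal/mol with zero-point energy. 90 steps counted for the class: a median correction of -3.1 kcal/mol, four in five between -4.0 kcal/mol and -2.4 kcal/mol; this step's correction lies inside that range. The rule to carry over: electronic barrier less 3.1 kcal/mol gives the barrier with zero-point energy, within 0.9 kcal/mol for at least four in five counted steps. What the median correction gives here, 45.7 kcal/mol, misses the computed 45.8 kcal/mol by 0.1 kcal/mol: inside the margin.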